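What a forecaster sees in this case is the drawn reaction, `CC/[N:9]=[C:6](\C)[O:8][C:4](=O)COC>>CC[N:9]([C:6](C)=[O:8])[C:4](=O)COC`, together with the bonds that change, the level, the medium and the question asked. What stays hidden is every number of the calculation: energies, lengths, bond orders and charges alike. The step drawn here, read from left to right, is a Mumm rearrangement.

The structures can be read directly. In the reactant, N9 carries the ethyl group and is doubly bonded to C6. C6 also carries a methyl group and O8. O8 is joined to C4, the carbonyl carbon of an acyl group with a methoxy group on its neighbouring carbon. In the product, N9 is bonded to both C4 and C6, and O8 is doubly bonded to C6. N9-C4 forms and O8-C4 breaks, which moves the acyl group from oxygen to nitrogen. C6-O8 rises to a double bond and C6-N9 drops to a single bond.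

The forecaster pictured the nitrogen lone pair adding to C4 as O8-C4 stretches. Since N9 and O8 both sit on C6, it reasoned that the transition state should be a tight cyclic arrangement of N9, C6, O8 and C4. The forecaster judged that this ring would cost energy. It reasoned that the product should nevertheless be the stabler side, because the nitrogen lone pair would be shared between two carbonyl groups. The ethyl group on N9 should leave the nitrogen reasonably nucleophilic. The forecaster concluded that the barrier should lie above that of a simple addition and below that of uncatalysed ester hydrolysis. For the geometry, it argued that a favourable concerted step through so tight a ring should make and break its two bonds roughly in step. The forecaster expected O8-C4 to end up slightly the longer of the pair, and it judged that the transition state would be central.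

From here on the account rests on the calculation, and energies are given in electronic energy at ωB97M-V/def2-TZVP//B3LYP-D3(BJ)/def2-SVP in the gas phase and a barrier is counted from the reactant at its lowest located minimum, unless something else is named. Across the whole step the calculation arrives at a reaction energy that comes to -17.1 kcal/mol in electronic energy between the reactant and the product, each at its lowest located minimum at ωB97M-V/def2-TZVP//B3LYP-D3(BJ)/def2-SVP in the gas phase. How high is the climb between the two ends? The path passes over a barrier of 17.7 kcal/mol in electronic energy above the reactant at its lowest located minimum at ωB97M-V/def2-TZVP//B3LYP-D3(BJ)/def2-SVP in the gas phase. The blind forecast of 28.0 kcal/mol for the barrier in electronic energy above the reactant at its lowest located minimum at ωB97M-V/def2-TZVP//B3LYP-D3(BJ)/def2-SVP in the gas phase turned out 10.3 kcal/mol too high.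

Next come the two bonds drawn as changing. The path of the forming bond runs through N9-C4 measuring 1.86 Å at the transition state to N9-C4 measuring 1.41 Å at the product end of the path. The blind forecast of 1.75 Å for N9-C4 at the transition state turned out 0.11 Å too short, which counts as a hit. The breaking bond runs from O8-C4 measuring 1.37 Å at the reactant end of the path to O8-C4 measuring 1.69 Å at the transition state. The forecast of 1.85 Å for O8-C4 turned out 0.16 Å too long. The guess that O8-C4 would be the longer of the pair did not hold: at the transition state it is the shorter.

Lengths alone leave open how far the electrons have moved, and for that question by bond order is meant the Wiberg bond order in the IAO basis, by charge the IAO charge, at B3LYP-D3(BJ)/def2-SVP. The oxygen that C4 departs has the path opening with O8 with a charge of -0.33 e at the reactant end of the path, set against O8 with a charge of -0.43 e at the transition state. The attacking nitrogen shows N9 with a charge of -0.32 e at the reactant end of the path, beside N9 with a charge of -0.26 e at the transition state. The carbonyl carbon shows C4 with a charge of 0.51 e at the reactant end of the path, beside C4 with a charge of 0.48 e at the transition state. At C6 the neighbouring bonds show a C6-O8 bond order of 1.25 and a C6-N9 bond order of 1.58. In bond order the pair drawn as forming and breaking stands at an N9-C4 bond order of 0.44 and an O8-C4 bond order of 0.53. N9-C4 stands at 40% of its change in bond order, and O8-C4 stands at 47% of its change in bond order. The two forming and breaking bonds have made 43% of their change in bond order on average. Along the path the bonds change in one stage, and along the path O8-C4 and N9-C4 change together. The blind forecast that the transition state would be central holds: the saddle point is central.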